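In `Cl[C:9]1=[C:3](c2ccoc2)[O:5][C:2](=[O:8])[C:10]1=[O:1]>>[O+:8]#[C-:2].Cl[C:9]([C:3](c1ccoc1)=[O:5])=[C:10]=[O:1]` no new bond forms, and two bonds have to break: O5-C2 and C2-C10. C2 leaves the ring with O8 attached, and C2-O8 becomes the triple bond of carbon monoxide. In the fragment that stays, O5-C3 rises to a double bond, C10-C9 rises to a double bond and C9-C3 drops to a single bond. The step drawn here, read from left to right, is a loss of carbon monoxide from a furan-2,3-dione to an alpha-oxoketene.

How high is the barrier of this step, and what does a single number for it stand for? The level is ωB97M-V/def2-TZVP//B3LYP-D3(BJ)/def2-SVP in the gas phase and the energies are given in electronic energy, unless something else is named; a barrier is counted from the reactant at its lowest located minimum. On that footing the calculation gives a 33.9 kcal/mol barrier in electronic energy above the reactant at its lowest located minimum at ωB97M-V/def2-TZVP//B3LYP-D3(BJ)/def2-SVP in the gas phase.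

What becomes of that number when the bare electronic energy gives way to other kinds of energy? Zero-point energy is the vibrational energy that a molecule retains even in its lowest vibrational state. With that term included, the step has a 30.9 kcal/mol barrier in electronic energy with zero-point energy above the reactant at its lowest located minimum at ωB97M-V/def2-TZVP//B3LYP-D3(BJ)/def2-SVP in the gas phase. The same saddle point then carries a 31.7 kcal/mol barrier in enthalpy above the reactant at its lowest located minimum at ωB97M-V/def2-TZVP//B3LYP-D3(BJ)/def2-SVP in the gas phase.

And in free energy, where the low modes and the standard state both have to be chosen? The plain form is a 29.3 kcal/mol barrier in free energy (harmonic, 1 atm) above the reactant at its lowest located minimum at ωB97M-V/def2-TZVP//B3LYP-D3(BJ)/def2-SVP in the gas phase. Changing the standard state gives a 29.3 kcal/mol barrier in free energy (harmonic, 1 M) above the reactant at its lowest located minimum at ωB97M-V/def2-TZVP//B3LYP-D3(BJ)/def2-SVP in the gas phase. Treating the low modes apart gives a 29.9 kcal/mol barrier in free energy (low modes after Grimme, 1 atm) above the reactant at its lowest located minimum at ωB97M-V/def2-TZVP//B3LYP-D3(BJ)/def2-SVP in the gas phase. With the other standard state, this treatment gives a 29.9 kcal/mol barrier in free energy (low modes after Grimme, 1 M) above the reactant at its lowest located minimum at ωB97M-V/def2-TZVP//B3LYP-D3(BJ)/def2-SVP in the gas phase.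

What do other levels of theory make of the same structures? Keeping the structures of the saddle point and of the minima on both sides as B3LYP-D3(BJ)/def2-SVP gave them, the barrier in electronic energy above the reactant at its lowest located minimum in the gas phase is 35.5 kcal/mol at B3LYP-D3(BJ)/def2-SVP, 37.0 kcal/mol at M06-2X/6-31G(d), 42.7 kcal/mol at PBE0-D3(BJ)/def2-SVP, 35.5 kcal/mol at ωB97X-D/6-311+G(d,p) and 33.9 kcal/mol at ωB97M-V/def2-TZVP.

How far does each sit from the level that made the geometries? Taken one at a time, in electronic energy in the gas phase, the change from B3LYP-D3(BJ)/def2-SVP to M06-2X/6-31G(d)//B3LYP-D3(BJ)/def2-SVP raises the barrier, counted from the reactant at its lowest located minimum, by 1.5 kcal/mol. Next, in electronic energy in the gas phase, the change from B3LYP-D3(BJ)/def2-SVP to PBE0-D3(BJ)/def2-SVP//B3LYP-D3(BJ)/def2-SVP raises the barrier, counted from the reactant at its lowest located minimum, by 7.2 kcal/mol. Finally, in electronic energy in the gas phase, the change from B3LYP-D3(BJ)/def2-SVP to ωB97X-D/6-311+G(d,p)//B3LYP-D3(BJ)/def2-SVP moves the barrier, counted from the reactant at its lowest located minimum, by 0.0 kcal/mol, which counts as about the same.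

Where does the step lead? The step shows a reaction energy of 19.5 kcal/mol in electronic energy between the minima at the two ends of the path at ωB97M-V/def2-TZVP//B3LYP-D3(BJ)/def2-SVP in the gas phase. The path has a reaction energy of 26.2 kcal/mol in electronic energy between the minima at the two ends of the path at B3LYP-D3(BJ)/def2-SVP in the gas phase.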